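Let us begin with what the forecaster has on the board: the structures, the bonds that change, the level, the medium and the question asked, and nothing from the calculation itself. We write the step as drawn: `[CH:5]#[N+:3][NH-:8].Cc1ccc(C[C:2]#[CH:6])cc1>>Cc1ccc(C[c:2]2[nH:8][n:3][cH:5][cH:6]2)cc1`. As drawn, from left to right, this step is a 1,3-dipolar cycloaddition of a nitrile imine to an alkyne. Partner A is `[CH:5]#[N+:3][NH-:8]`, which bears N3, C5 and N8, and partner B is `[CH:6]#[C:2]Cc1ccc(C)cc1`, which bears C2 and C6.

Let us read the drawing slowly. Partner A is a chain of three heavy atoms. C5 carries one hydrogen and is triple-bonded to N3, and N3 is singly bonded to N8. The formal plus charge stands on N3, the formal minus charge on N8, and N8 carries a hydrogen. In partner B, C6 is the terminal carbon of the triple bond and C2 is the internal one. C2 bears the methylene group that leads to the methyl-substituted benzene ring. Two bonds form, C5-C6 and N8-C2, and the product carries a five-membered ring made of C2, N8, N3, C5 and C6. The drawing gives us connections, and we want three things it cannot give: how high the barrier is, how long the two forming contacts are at the transition state, and what kind of transition state this is.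

What would somebody make of this with no computer at hand? The forecaster reasoned that C5 should be the better site of attack on the alkyne. It judged that the terminal carbon C6 should be the easier position to reach. The forecaster argued that the group on C2 should hold back the closure at that carbon. It thought the anionic N8 should have less drive to close there. From this one would expect C5-C6 to be noticeably shorter than N8-C2 at the transition state. Both contacts should still be beyond bonded distance. The forecaster concluded that the transition state should be early. For the barrier, the forecaster reasoned that the dipole should be a reactive one with a small orbital gap to the alkyne. It expected the strongly exothermic closure of the ring to hold the barrier down.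

Now we go to the calculation, and we take the height of the climb. What follows is electronic energy at ωB97M-V/def2-TZVP on geometries from B3LYP-D3(BJ)/def2-SVP in the gas phase, with each barrier counted from the complex of the two partners, wherever nothing else is named. For this step the calculation gives a 12.7 kcal/mol barrier at ωB97M-V/def2-TZVP//B3LYP-D3(BJ)/def2-SVP in the gas phase, in electronic energy, above the complex of the two partners. The blind forecast of 11.5 kcal/mol for the barrier in electronic energy above the complex of the two partners at ωB97M-V/def2-TZVP//B3LYP-D3(BJ)/def2-SVP in the gas phase turned out 1.2 kcal/mol too low, which counts as a hit. The step as a whole comes to a -107.6 kcal/mol reaction energy at ωB97M-V/def2-TZVP//B3LYP-D3(BJ)/def2-SVP in the gas phase, in electronic energy, between the minima at the two ends of the path.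

What does the path look like between its ends? The path has a single stage. Its saddle point has a single imaginary frequency of 412i cm-1. C5-C6 makes up 69% of the stretching of the two forming bonds in the imaginary mode, and N8-C2 makes up 31% of the stretching of the two forming bonds in the imaginary mode.

Let us put the distances on the board, one contact at a time. The optimised structure has C5-C6 measuring 2.31 Å at the transition state. The forecast of 2.20 Å for C5-C6 turned out 0.11 Å too short, which counts as a hit. We move across the ring to the other contact, where the saddle point has N8-C2 measuring 2.44 Å. The forecast of 2.50 Å for N8-C2 turned out 0.06 Å too long, which counts as a hit. For scale, we write beside these C5-C6 measuring 1.42 Å at the product end of the path and N8-C2 measuring 1.36 Å.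

From distances we turn to electrons. By bond order is meant the Wiberg bond order in the IAO basis, by charge the IAO charge, at B3LYP-D3(BJ)/def2-SVP. On C5 we compare -0.24 e on C5 at the reactant end of the path with -0.15 e on C5 at the transition state. C6 pairs -0.22 e on C6 at the reactant end of the path with -0.25 e on C6 at the transition state. For the forming bonds, the bond order of C5-C6 at the transition state, 0.25, is larger than that of N8-C2, 0.18. Inside the partners we find a bond order of 1.50 for N3-N8 at the transition state, a bond order of 2.13 for C5-N3 and a bond order of 2.63 for C6-C2.

That leaves the look of the transition state. C5-C6 has made 18% of its change in bond order, and N8-C2 has made 14% of its change in bond order. On average the two forming bonds stand at 16% of their change in bond order. The blind forecast that the transition state would be early holds: this is an early transition state.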